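`[Au+:5]<-1(<-[P:4](C2CCCCC2)(C2CCCCC2)C2CCCCC2)<-[C:2](#[C:3]1c1c([NH2:1])ccnc1-c1cccc(-c2c(C)cccc2C)c1)C`

The organic partner is an aminopyridine with the alkyne C3-C2 on the ring carbon beside the amino group, capped by a methyl group on C2, and it sits on gold through both alkyne carbons: `[Au+:5]<-1(<-[P:4](C2CCCCC2)(C2CCCCC2)C2CCCCC2)<-[C:2](#[C:3]1c1c([NH2:1])ccnc1-c1cccc(-c2c(C)cccc2C)c1)C>>[Au:5](<-[P:4](C1CCCCC1)(C1CCCCC1)C1CCCCC1)[C:3]1=[C:2](C)[NH2+:1]c2ccnc(-c3cccc(c3)-c3c(C)cccc3C)c12`. Arrows in the drawing mark atoms through which ligands lend electrons to the metal, and neighbouring carbons with arrows are held side-on as one unit. In the starting complex Au5 holds tricyclohexylphosphine. The complex carries a single positive charge in all, with no counterion. What happens here is the closure of a five-membered ring by a neighbouring heteroatom on a gold-bound alkyne. As drawn, C2-N1 forms, and Au5-C2 breaks. Energies and geometries come from a neural network potential, OrbMol v2.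

Working from the drawing, the type of step and a note on the start, with no number in hand, the forecaster first judged that the strong phosphine donor left the gold less electrophilic, which pointed to a somewhat taller barrier, while the phosphine's bulk faced away from the closing side. The amino group was read as para-like to the pyridine nitrogen, its lone pair spread into an electron-poor ring, and attack was thought to give up that conjugation and force the nitrogen to pyramidalise. The closure looked endo to the forecaster, with N1 reaching across to C2 while the alkyne bent, which added strain, though the methyl group on C2 was thought to steady positive charge there and help gold slip toward C3. The product was pictured as a vinyl gold species carrying a fully charged ammonium on an electron-poor ring, with nothing present to take a proton, and the new bonds were thought to pay back much of the penalty, leaving the step mildly uphill. The remote aryl arm was treated as a spectator. A mildly uphill step then suggested a somewhat late saddle point, with C2-N1 well formed and Au5-C2 far along toward nonbonded.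

Barriers count from the starting minimum, as gas-phase electronic energy; every electronic energy holds a correction from a small network trained on like steps at ωB97M-V/def2-TZVPD. The computation gives a saddle point 21.1 kcal/mol above the start and a return barrier of 16.2 kcal/mol. A single initial conformer stands behind the barrier. The guess for the barrier, 17.0 kcal/mol, ended up 4.1 kcal/mol too low. Counted from the start, the final form is 4.9 kcal/mol higher. For end minus start the guess was 4.0 kcal/mol, 0.9 kcal/mol too low.

On to the geometry. At the transition state C2-N1 is 2.23 Å, at the end 1.53 Å. The guess of 1.90 Å for C2-N1 in the transition state came out 0.33 Å too short. Au5-C2 is 2.29 Å at the start, 2.73 Å in the transition structure and 3.04 Å at the end. The forecast of 2.75 Å for Au5-C2 in the transition state lay 0.02 Å too long. C3-C2 is 1.22 Å at the start, 1.26 Å in the transition structure and 1.33 Å at the end. Au5-C3 goes from 2.32 Å at the start to 2.12 Å at the saddle and to 2.08 Å at the end. The angle Au5-C3-C2 moves from 73° through 105° at the saddle to 124°. Au5-P4 reads 2.32 Å in the transition structure, against 2.31 Å at the start and 2.33 Å at the end. The angle P4-Au5-C3 goes from 172° in the transition structure to 171° at the end. OrbMol v2 approximates ωB97M-V with def2-TZVPD. Zero-point energy is left out of the electronic energies. The remaining steps of the cycle were not computed.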